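`CS[C:6]1=[C:1](C)[C@:9]2(C)[N:10]=[N:7][C@H:5]1[N:2]=[N:4]2`

What does this bicyclic molecule lose, and which bonds change on the way to its products?

C9 carries a methyl group and C5 a hydrogen atom, and next to them C1 carries a methyl group and C6 a methylthio group, in the step drawn as `CS[C:6]1=[C:1](C)[C@:9]2(C)[N:10]=[N:7][C@H:5]1[N:2]=[N:4]2>>CS[c:6]1[cH:5][n:7][n:10][c:9](C)[c:1]1C.[N:2]#[N:4]`.

As drawn, from left to right, this step is a retro-Diels-Alder loss of dinitrogen from the bicyclic adduct of an azine and an alkyne.

The left side holds one molecule, a cage with C5 and C9 as its bridgehead carbons. Three bridges of two atoms each join these carbons: C6 and C1, N7 and N10, N2 and N4, each pair drawn with a double bond. The right side holds two molecules. One is dinitrogen, made up of N2 and N4. The other is a six-membered ring of four carbons and two neighbouring nitrogens.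

C9-N4 breaks and N2-C5 breaks, and no pair of atoms is newly bonded on the product side. N4-N2, a double bond on the left, is a triple bond on the right. C9-N10, C9-C1, C5-N7 and C5-C6 are single bonds on the left, and each gains double-bond character in the product's ring. N7-N10 and C6-C1, drawn double on the left, each drop to a ring bond of that same kind.

The two reaction energies told here are taken between the separate, relaxed molecules of the two sides, as the product side's energy less the reactant side's; in this class one molecule becomes two; energies, geometries and harmonic frequencies alike come from B3LYP-D3(BJ)/def2-SVP, gas phase. This step's reaction energy is -59.4 kcal/mol in electronic energy and -61.7 kcal/mol with zero-point energy: a correction of -2.3 kcal/mol. The correction is a change in zero-point energy, the energy that every vibration keeps even at absolute zero: where one molecule splits, some of its vibrations turn into translation and rotation of the two parts, which takes from the product side's zero-point energy. Whatever the class, over 8,900 computed steps in which one molecule becomes two, the largest with 27 non-hydrogen atoms, the corrections have -3.7 kcal/mol as their median, and four in five of them lie from -5.0 kcal/mol to -2.4 kcal/mol; for any such step of a class not counted here the rule by the count of molecules says: take 3.7 kcal/mol off its electronic reaction energy; margin 1.3 kcal/mol. For the 54 steps counted in this class alone the correction has a median of -2.4 kcal/mol and spans -2.5 kcal/mol to -2.2 kcal/mol in four cases of five; the step told here stands inside that range. To estimate the reaction energy with zero-point energy of a further step of this class, take 2.4 kcal/mol off its electronic reaction energy and allow a margin of 0.2 kcal/mol, that range's farthest reach from its median, which covers at least four in five of the counted steps; a margin here is on the correction alone, not on the reaction energy's own accuracy. For this step the estimate by the count of molecules is -63.1 kcal/mol, the computed value -61.7 kcal/mol: 1.4 kcal/mol away, outside the count's margin of 1.3 kcal/mol. Worked with the class's median, -59.4 kcal/mol less 2.4 kcal/mol comes to -61.8 kcal/mol, which lies 0.1 kcal/mol from the computed -61.7 kcal/mol, inside the class's margin of 0.2 kcal/mol; on this step the class's rule is the closer of the two.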